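Where does the transition state of `CC/[CH:1]=[CH:9]/[C:6](C)=[N+:2]=[N-:7]>>CC[C@H:1]1[CH:9]=[C:6](C)[N:2]=[N:7]1` lie between its two ends?

As drawn, from left to right, this step is a 1,5-electrocyclisation of a vinyldiazo compound to a 3H-pyrazole.

I start with the left side. C1 carries the ethyl group and one hydrogen, and it is doubly bonded to C9. C9 carries one hydrogen and is singly bonded to C6. C6 carries the methyl group and is doubly bonded to N2. N2 is doubly bonded to the terminal N7. N2 has a formal positive charge and N7 a formal negative charge.

Now the right side. It has a five-membered ring and no formal charges. I walk around it: C1, C9, C6, N2, N7, and back to C1. C1 is now joined to N7, so the ring closes there. That is the one new bond: C1-N7 forms. I note the other drawn changes. C1-C9 drops to a single bond. C9-C6 rises to a double bond. C6-N2 drops to a single bond. The ethyl group stays on C1, at one end of the new bond. The methyl group stays on C6, inside the ring.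

I now have three questions. How long is C1-N7 at the transition state? How have the other bonds moved by then? Does charge pass between C1 and N7?

I take the distance now. The optimised saddle point has a C1-N7 distance of 2.24 Å at the transition state, against a C1-N7 distance of 1.48 Å at the product end of the path.

Next I need a measure for the bonds. By bond order is meant the Wiberg bond order in the IAO basis, by charge the IAO charge, at B3LYP-D3(BJ)/def2-SVP. For the new bond, I read C1-N7 with a bond order of 0.42 at the transition state. C1-N7 has made 37% of its change in bond order. Along the carbon chain, I read C9-C6 with a bond order of 1.42 and C1-C9 with a bond order of 1.43. Toward the nitrogen end, I read C6-N2 with a bond order of 1.21 and N2-N7 with a bond order of 2.09.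

Now the charges, atom by atom. The open chain starts with a charge of -0.16 e on C1 at the reactant end of the path and a charge of -0.14 e on N7. The saddle point has a charge of -0.17 e on C1 at the transition state and a charge of -0.12 e on N7.

So where does this point lie? The transition state is early. And does anything interrupt the path? The path runs in one stage.

That leaves the energy. How high is the climb, and where does the step end? Here the level is ωB97M-V/def2-TZVP//B3LYP-D3(BJ)/def2-SVP in the gas phase, energies are told in electronic energy and a barrier is measured from the reactant at its lowest located minimum, save where something else is named. The calculation gives a barrier of 25.3 kcal/mol in electronic energy above the reactant at its lowest located minimum at ωB97M-V/def2-TZVP//B3LYP-D3(BJ)/def2-SVP in the gas phase. For the end of the step, I have a reaction energy that comes to -16.4 kcal/mol in electronic energy between the reactant and the product, each at its lowest located minimum at ωB97M-V/def2-TZVP//B3LYP-D3(BJ)/def2-SVP in the gas phase.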